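The forecaster saw the structures, the bonds that change, the level, the medium and what was asked. Of the calculation's numbers it saw none. The drawing before it was `Clc1ccccc1[C:2]#[N+:6][S-:8].CC(C)(C)[C:3]#[CH:9]>>CC(C)(C)[c:3]1[c:2](-c2ccccc2Cl)[n:6][s:8][cH:9]1`. The step drawn here, read from left to right, is a 1,3-dipolar cycloaddition of a nitrile sulfide to an alkyne. Partner A is `[S-:8][N+:6]#[C:2]c1ccccc1Cl`, which bears C2, N6 and S8, and partner B is `[CH:9]#[C:3]C(C)(C)C`, which bears C3 and C9. C2 carries the chlorophenyl ring and C3 carries the tert-butyl group. C2-C3 and S8-C9 are the two new bonds. The product has a five-membered ring.

The forecaster reasoned that closing this ring would release a great deal of energy. It expected a strongly downhill step and therefore an early transition state, with both forming bonds still long. The height of the barrier was argued from the substituents. The forecaster reasoned that bringing the two groups onto neighbouring ring positions should carry a penalty. It argued that sulfur would pair more naturally with the substituted alkyne carbon. It expected a barrier somewhat above that of a nitrile sulfide and an alkyne free of such groups. For the lengths, the forecaster reasoned that a sulfur-carbon bond should be intrinsically longer. It expected the groups at the ends of C2-C3 to keep that contact from becoming very short. The forecaster judged that S8-C9 should stay clearly longer than C2-C3 at the transition state.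

Energies are given in electronic energy at ωB97M-V/def2-TZVP//B3LYP-D3(BJ)/def2-SVP in the gas phase, unless something else is named, and a barrier is counted from the separated molecules. The step as a whole has a reaction energy in electronic energy between the separate, relaxed molecules of the two sides at ωB97M-V/def2-TZVP//B3LYP-D3(BJ)/def2-SVP in the gas phase that comes to -83.0 kcal/mol. Along the path the bonds change in one stage, and the saddle point between the two sides has a single imaginary frequency of 359i cm-1. The climb to that saddle point divides into the price of distorting each partner and the return from their contact. The 15.0 kcal/mol of electronic energy to distort partner A, the 13.5 kcal/mol of electronic energy to distort partner B and the electronic interaction energy of -17.1 kcal/mol between them add up to the barrier of 11.4 kcal/mol in electronic energy above the separated molecules at B3LYP-D3(BJ)/def2-SVP in the gas phase. Other methods can be applied at the same geometries. Keeping the structures of the saddle point and of the minima on both sides as B3LYP-D3(BJ)/def2-SVP gave them, the barrier in electronic energy above the separated molecules in the gas phase is 11.4 kcal/mol at B3LYP-D3(BJ)/def2-SVP, 16.4 kcal/mol at M06-2X/6-311+G(d,p), 11.1 kcal/mol at PBE0-D3(BJ)/def2-SVP, 17.1 kcal/mol at ωB97X-D/def2-TZVP and 15.0 kcal/mol at ωB97M-V/def2-TZVP. The blind forecast of 15.0 kcal/mol for the barrier in electronic energy above the separated molecules at ωB97M-V/def2-TZVP//B3LYP-D3(BJ)/def2-SVP in the gas phase was exactly right, which counts as a hit.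

The geometry of the saddle point comes next, beginning with the carbon-carbon contact. The optimised structure has C2-C3 at 2.45 Å at the transition state. The forecast of 2.30 Å for C2-C3 was 0.15 Å too short, which counts as a hit. The sulfur-carbon contact appears in the same structure, with S8-C9 at 2.58 Å. The forecast of 2.55 Å for S8-C9 was 0.03 Å too short, which counts as a hit. The reference for both distances lies in the product, which has C2-C3 at 1.45 Å at the product end of the path and S8-C9 at 1.72 Å.

Bond orders and charges give a second view of the same structure, and charges are IAO charges and bond orders are Wiberg bond orders in the IAO basis, at B3LYP-D3(BJ)/def2-SVP. The two forming bonds stand at a C2-C3 bond order of 0.22 at the transition state and an S8-C9 bond order of 0.28. Within the partners themselves the saddle point has a C2-N6 bond order of 2.16 and a C3-C9 bond order of 2.59. Charge passes between the two molecules as well: partner A has given up 0.05 e of charge at the transition state, and partner B has taken up 0.05 e of charge at the transition state. At sulfur the comparison runs from S8 with a charge of -0.08 e at the reactant end of the path to S8 with a charge of 0.08 e at the transition state. The imaginary mode offers a further view of the two contacts: of the stretching of the two forming bonds in the imaginary mode, C2-C3 makes up 68%. Set against the product, C2-C3 has covered 18% of the way to its product bond order at the transition state, and S8-C9 has covered 22% of the way to its product bond order. S8-C9 and C2-C3 are about equally far along at the transition state. How far along is the saddle point on the whole? The two forming bonds have made 20% of their change in bond order on average at the transition state. The blind forecast that the transition state would be early holds: this is an early transition state.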